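`C=C[C:4]#[N+:8][O-:5].C[C:1](c1ncco1)=[O:7]`

Which bonds change when this nitrile oxide meets this ketone, and how high is the barrier?

Look at the ring of five reacting atoms at the saddle point, C4, N8 and O5 from one molecule and C1 and O7 from the other, and read it from the reaction as drawn: `C=C[C:4]#[N+:8][O-:5].C[C:1](c1ncco1)=[O:7]>>C=C[C:4]1=[N:8][O:5][C@@:1](C)(c2ncco2)[O:7]1`.

The step drawn here, read from left to right, is a 1,3-dipolar cycloaddition of a nitrile oxide to a carbonyl group.

The nitrile oxide is `C=C[C:4]#[N+:8][O-:5]`. Its three-atom unit runs from C4 through N8 to O5. C4 is triple-bonded to N8, N8 carries a positive formal charge, and O5, singly bonded to N8, carries a negative one. A vinyl group stands on C4, and that carbon bears nothing else.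

The carbonyl partner is `C[C:1](=[O:7])c1ncco1`, a ketone. Its carbonyl carbon C1 is double-bonded to O7 and bears two groups: a methyl group and an oxazole ring. That ring has five atoms, one oxygen and one nitrogen among them, and it is joined to C1 through the ring carbon that lies between its oxygen and its nitrogen.

Two bonds form, and each joins an end of the three-atom unit to an end of the carbonyl group. C4-O7 is a new bond, from the carbon end of the nitrile oxide to the carbonyl oxygen. O5-C1 is the other new bond, from the oxygen end of the nitrile oxide to the carbonyl carbon. C4-N8 drops to a double bond, and O7-C1 drops to a single bond. N8-O5 is drawn as a single bond on both sides of the arrow. The formal charges on N8 and O5 are gone from the drawn product.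

The product is `C=C[C:4]1=[N:8][O:5][C@@:1](C)(c2ncco2)[O:7]1`. What is new in it is a five-membered ring with two oxygen atoms, one nitrogen and two carbons. C1 now bears two ring oxygens beside its methyl group and its oxazole ring, and it is drawn with a defined configuration. The vinyl group on C4 and the oxazole ring are drawn unchanged.

Both barriers count from the separated molecules, at B3LYP-D3(BJ)/def2-SVP, with geometries and harmonic frequencies of that level, as ideal gases at 298.15 K and 1 atm each; in this class two molecules meet at the saddle point. From electronic to Gibbs free energy a barrier adds three changes: zero-point energy, thermal enthalpy, and entropy times minus the temperature. A correction of +13.7 kcal/mol leads from 8.1 kcal/mol in electronic energy to 21.8 kcal/mol in free energy. The entropy term alone comes to +13.5 kcal/mol: at the saddle point two molecules move as one unit, and free motion has turned into vibration. Over 47 counted reactions of the class: a median of +13.7 kcal/mol, +12.7 kcal/mol to +14.8 kcal/mol for four in five; here it lies inside that range. A margin of 1.1 kcal/mol around the electronic barrier plus 13.7 kcal/mol took in at least four in five of these reactions: keep it for a further reaction. Here: 8.1 kcal/mol plus 13.7 kcal/mol makes 21.8 kcal/mol, against 21.8 kcal/mol computed: 0.0 kcal/mol apart, inside the margin.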